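Start with what sits on the reacting atoms in `Cl[C:6](=[CH2:8])[CH:3]=[O:1].C1CO[CH:9]=[CH:2]C1>>Cl[C:6]1=[CH:3][O:1][C@H:2]2CCCO[C@H:9]2[CH2:8]1`: a chlorine on C6, an aldehyde carbon C3 right next to it, a ring oxygen on C9 and a ring methylene on C2. The step drawn here, read from left to right, is a hetero-Diels-Alder reaction of a heterodiene with an alkene.

The heterodiene is `[CH2:8]=[C:6](Cl)[CH:3]=[O:1]`, an unsaturated aldehyde: four atoms in a row, O1, C3, C6, C8, with a double bond between O1 and C3, another between C6 and C8, and the single bond C6-C3 joining them. C3 carries one hydrogen, C8 is a methylene end with two, and C6 carries the chlorine and no hydrogen. The alkene is `[CH:2]1=[CH:9]OCCC1`, a dihydropyran: a six-membered ring with one oxygen. Its double bond C9-C2 lies in the ring, with one hydrogen on each carbon. C9 is bonded directly to the ring oxygen. C2 is bonded to a methylene, and two further methylenes lead round from there to that oxygen. The two ends of the alkene carry different neighbours.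

Two bonds form: C8-C9 and O1-C2. C3-O1 drops to a single bond, C8-C6 drops to a single bond, C9-C2 drops to a single bond, and C6-C3 rises to a double bond. At the saddle point the reacting atoms form a ring of six atoms, and the transition state is exo.

New in `Cl[C:6]1=[CH:3][O:1][C@H:2]2CCCO[C@H:9]2[CH2:8]1` is a six-membered ring of O1, C3, C6, C8, C9 and C2, fused to the old oxygen ring along C9-C2. C2 now bears O1, C9 now bears C8, and the chlorine stays on C6.

Counted from the separated molecules: electronic energies, gas phase, geometries from B3LYP-D3(BJ)/def2-SVP throughout. The barrier of this step: 27.4 kcal/mol at B3LYP/def2-SVP; 20.3 kcal/mol at B3LYP-D3(BJ)/def2-SVP; the move, -7.1 kcal/mol. The class's own record, 153 steps computed alike: a median move of -7.4 kcal/mol, eight of ten from -8.5 kcal/mol to -6.5 kcal/mol: this step lies inside that span. Add the class's median to a barrier at B3LYP/def2-SVP: in eight of ten or more of these steps the sum lay within 1.1 kcal/mol of the barrier at B3LYP-D3(BJ)/def2-SVP; on a next step of the class allow for as much. This step's own sum, 20.0 kcal/mol, misses its barrier at B3LYP-D3(BJ)/def2-SVP by 0.3 kcal/mol: within the allowance.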